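Question: which bonds change in the step below, and where does the shift of its computed barrier stand within its class?

The step as drawn is `Clc1ccc([C:8]#[N+:6][S-:4])cc1.N#CC[CH:2]=[CH2:3]>>N#CC[C@H:2]1[S:4][N:6]=[C:8](c2ccc(Cl)cc2)[CH2:3]1`. As drawn, from left to right, this step is a 1,3-dipolar cycloaddition of a nitrile sulfide to an alkene.

In the nitrile sulfide, C8 carries a para-chlorophenyl group and is drawn with a triple bond to N6. N6 bears the formal positive charge and is bonded to S4, which bears the formal negative charge and has no further neighbour. C8 and S4 are the two ends of this three-atom chain. In the alkene, a double bond joins C2 and C3. C2 carries one hydrogen and a cyanomethyl group, whose methylene carbon stands between C2 and the cyano group. C3 is a methylene end with two hydrogens. Two bonds form: C8-C3 joins the aryl-bearing end of the chain to the methylene end of the alkene, and S4-C2 joins the sulfur end to the carbon that carries the cyanomethyl group. C3-C2 drops to a single bond. C8-N6 is drawn triple on the left and double on the right. The product is drawn with neither formal charge. Its ring has five atoms, in the order S4, N6, C8, C3, C2. C2 is drawn with one defined configuration, and its four neighbours are S4, C3, the methylene carbon of the cyanomethyl group and a hydrogen.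

Each barrier stands above the separated molecules; every barrier here is an electronic energy at B3LYP-D3(BJ)/def2-SVP; the geometries are those optimised in the gas phase, and a solvent model enters by single-point energies on them. This step has a barrier of 3.3 kcal/mol in the gas phase and one of 5.8 kcal/mol in a conductor-like polarizable continuum model of acetonitrile: a change of +2.5 kcal/mol. Across the 570 steps counted in this class, the median of the shifts is +2.6 kcal/mol, and +1.7 kcal/mol to +4.4 kcal/mol is the span of eight in ten; this step, itself counted, lies within that span. Turning to a further step of this class, the estimate of the barrier in the conductor-like model of acetonitrile is the value in the gas phase plus 2.6 kcal/mol, in most cases within 1.8 kcal/mol (so far does the span reach from its median); the margin is as wide as the shift scatters in the class and says nothing of a model's accuracy; more than half of the median shift is margin here (1.8 kcal/mol of 2.6 kcal/mol): the direction carries to a further step, the size much less so. On the present step 3.3 kcal/mol plus 2.6 kcal/mol comes out at 5.9 kcal/mol; computed in the conductor-like model of acetonitrile, the barrier is 5.8 kcal/mol, and that leaves 0.1 kcal/mol, inside the margin; without the 2.6 kcal/mol of the rule the gap is 2.5 kcal/mol.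

How often such an estimate holds was counted on some computed cases of the class; for further cases it may hold less often.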